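For `COC(=O)[C:4]#[N+:7][N-:9]C.C=[C:1]=[CH2:3]>>C=[C:1]1[N:9](C)[N:7]=[C:4](C(=O)OC)[CH2:3]1`, the bonds to be made are C4-C3 and N9-C1, and the multiple bonds given up in exchange are C4-N7 and C3-C1.

As drawn, from left to right, this step is a 1,3-dipolar cycloaddition of a nitrile imine to an alkene.

What are the two molecules? In `C[N-:9][N+:7]#[C:4]C(=O)OC`, C4 carries the ester group and a triple bond to N7, which bears a formal positive charge. N7 is bonded to N9, which bears a formal negative charge and a methyl group. The partner `C=[C:1]=[CH2:3]` is allene: C1 is its central carbon, with one double bond to the methylene end C3 and another to the second, unlabelled methylene end.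

Which atom meets which? C3 joins C4 and C1 joins N9, so the new bonds span the two ends of the chain C4, N7, N9.

What becomes of the old multiple bonds? C4-N7 drops to a double bond and C3-C1 drops to a single bond.

What does the product look like? In `C=[C:1]1[CH2:3][C:4](C(=O)OC)=[N:7][N:9]1C`, a ring of five atoms runs C1, N9, N7, C4, C3, with an exocyclic double bond at C1, and the drawing bears neither formal charge.

A solvent model enters by single points alone, on the geometries optimised in the gas phase; every barrier is taken from the separated molecules; all barriers rest on electronic energies from B3LYP-D3(BJ)/def2-SVP. For this step the calculation gives a barrier of 4.9 kcal/mol in the gas phase and of 6.3 kcal/mol in a conductor-like polarizable continuum model of acetonitrile: a change of +1.4 kcal/mol. Taking the 217 counted steps of the class together, the shift of the barrier has +2.2 kcal/mol as its median and +1.4 kcal/mol to +3.0 kcal/mol as the span of eight in ten; this step, itself counted, lies at the lower edge of that span. Should a further step of the class come up, the barrier in the conductor-like model of acetonitrile is estimated as the one in the gas phase plus 2.2 kcal/mol; that estimate has a margin of 0.8 kcal/mol, the farthest that the span runs from its median; the margin is on the shift alone, not on how true the continuum model is. Taking this step as the case, 4.9 kcal/mol plus 2.2 kcal/mol is 7.1 kcal/mol, while the conductor-like model of acetonitrile gives 6.3 kcal/mol, so that 0.8 kcal/mol lies between the two, inside the margin; without the 2.2 kcal/mol of the rule the gap is 1.4 kcal/mol.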